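I begin with the drawing: `C[N@@+:3](c1cccc(C#N)c1)([CH2:5][C:2]#[CH:7])[O-:6]>>C[N:3](c1cccc(C#N)c1)[O:6][CH:7]=[C:2]=[CH2:5]`. N3 carries a positive formal charge and four groups. These are a methyl group, a benzene ring with a cyano group, O6 with its negative formal charge, and the methylene carbon C5. C5 is joined to C2. C2 is triple-bonded to the terminal carbon C7, which bears one hydrogen. On the right, N3 still holds its methyl group, its ring and O6. O6 is now joined to C7, and the chain C7, C2, C5 is an allene with a methylene end.

The step drawn here, read from left to right, is a [2,3] shift of propargylamine N-oxides to O-allenyl hydroxylamines.

I write down the changes. C7-O6 forms. C5-N3 breaks. C7-C2 is drawn triple on the left and double on the right. C2-C5 is drawn single on the left and double on the right. That settles the bookkeeping. Three things stay open. How long are C7-O6 and C5-N3 at the transition state? How high is the climb? Where does the step end?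

I take the geometry now. The saddle point shows lengths of 2.63 Å for C7-O6 and 2.05 Å for C5-N3 at the transition state. For scale, I note C5-N3 at 1.54 Å at the reactant end of the path and C7-O6 at 1.39 Å at the product end of the path.

Which of the two bonds moves in the crossing itself? The optimised saddle has a single imaginary frequency of 103i cm-1. C7-O6 makes up 78% of the stretching of the two forming and breaking bonds in the imaginary mode, and C5-N3 makes up 22% of the stretching of the two forming and breaking bonds in the imaginary mode.

I need a measure of progress next, and I fix it here: charges are IAO charges and bond orders are Wiberg bond orders in the IAO basis, at B3LYP-D3(BJ)/def2-SVP. How far has each bond come? C7-O6 has covered 12% of the way to its product bond order at the transition state, and C5-N3 has covered 51% of the way to its product bond order. I can rank them now: at the transition state, C7-O6 is less advanced than C5-N3. Where does the saddle lie between the two ends? On average the two forming and breaking bonds stand at 31% of their change in bond order at the transition state, and the transition state is early.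

Which atom gives up electrons on the way, O6 or C5? I set the two side by side. The path starts with O6 with a charge of -0.68 e at the reactant end of the path and C5 with a charge of -0.16 e. Then come O6 with a charge of -0.49 e at the transition state and C5 with a charge of -0.28 e.

Now the climb. I fix the convention: unless something else is named, barriers are counted from the reactant at its lowest located minimum and given in electronic energy, in the gas phase, at ωB97X-D/def2-SVP//B3LYP-D3(BJ)/def2-SVP. The calculation gives a 19.0 kcal/mol barrier at ωB97X-D/def2-SVP//B3LYP-D3(BJ)/def2-SVP in the gas phase, in electronic energy, above the reactant at its lowest located minimum. One question remains, the end of the step. Beyond the saddle lies a -26.1 kcal/mol reaction energy at ωB97X-D/def2-SVP//B3LYP-D3(BJ)/def2-SVP in the gas phase, in electronic energy, between the reactant and the product, each at its lowest located minimum. For steps of this kind the more reliable ωB97M-V/def2-TZVP puts the reaction energy about 6 kcal/mol higher than ωB97X-D/def2-SVP does, which would make it about -20 kcal/mol for this step.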